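`C[Si-:1](C)[S@H+:2]C1(C2CC2)CC1`

Two methyl groups sit on Si1, and the neighbouring S2 bears H2 and a carbon group, in the step drawn as `C[Si-:1](C)[S@H+:2]C1(C2CC2)CC1>>C[SiH:1](C)[S:2]C1(C2CC2)CC1`. The step drawn here, read from left to right, is a shift of a hydrogen from sulfur to silicon in the Lewis adduct of a silylene with a single thiol molecule, the second half of the insertion into the S-H bond, computed in the gas phase. The species on the left, `C[Si-:1](C)[SH+:2]C1(C2CC2)CC1`, is that adduct: the drawing gives Si1 a formal negative charge and S2 a formal positive charge, with three bonds at each of these atoms. H2 is the single hydrogen on S2 in this species, and Si1 bears no hydrogen. The carbon group in this molecule is a three-membered ring whose carbon of attachment also bears a second three-membered ring, a cyclopropyl group. The species on the right, `C[SiH:1](C)[S:2]C1(C2CC2)CC1`, is a neutral silyl sulfide, and its drawing carries no formal charge on any atom. Si1-H2 is the new bond on this side, which brings Si1 to four bonds as drawn. S2-H2 is lost, which leaves S2 with two bonds as drawn. H2 passes from the atom drawn with the positive charge to the atom drawn with the negative charge, and these two atoms are direct neighbours. Both reaction energies are taken between the reactant and the product, each at its lowest located minimum, the reactant side's energy being taken off the product side's; in this class one molecule becomes another; energies, geometries and harmonic frequencies alike come from B3LYP-D3(BJ)/def2-SVP, gas phase. The correction of this step is +1.0 kcal/mol: its reaction energy is -52.6 kcal/mol in electronic energy and -51.6 kcal/mol with zero-point energy. The correction is a change in zero-point energy, the energy that every vibration keeps even at absolute zero: as many molecules leave as entered, and what changes is how stiff the vibrations are. Across all classes, over 17,607 computed steps in which one molecule becomes another (none larger than 26 non-hydrogen atoms), the corrections have their median at 0.0 kcal/mol; -0.9 kcal/mol to +1.9 kcal/mol holds four in five; without a class to go by, the rule by the count of molecules gives the estimate: the electronic reaction energy itself, with a margin of 1.9 kcal/mol. In this one class 141 steps are counted: median correction +0.8 kcal/mol, four fifths of them between +0.7 kcal/mol and +1.0 kcal/mol; this step's own correction lies at the upper end of that range. For a further step of the class: add 0.8 kcal/mol to its electronic reaction energy to obtain the one with zero-point energy; margin 0.2 kcal/mol, and at least four in five of the counted corrections lie that near the median; what the margin covers is the correction's spread, not the error of a reaction energy. Worked on this step, the rule by the count of molecules keeps -52.6 kcal/mol; the calculation has -51.6 kcal/mol; the two lie 1.0 kcal/mol apart, inside the count's margin of 1.9 kcal/mol. By the class's median, -52.6 kcal/mol plus 0.8 kcal/mol, the estimate for this step is -51.8 kcal/mol: a gap of 0.2 kcal/mol to the computed -51.6 kcal/mol, inside the class's margin of 0.2 kcal/mol; of the two the class's rule lands nearer.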